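How high is the barrier for the hydride on manganese to reach the aldehyde carbon? The step is drawn here: `CC(C)(C)n1cc(C#N)c2cc([CH:6]=[O:3])cnc21.[MnH:7]<-1<-2(<-[NH:4](CC[P:1]1(C(C)C)C(C)C)CC[P:2]2(C(C)C)C(C)C)(<-[C-]#[O+])<-[C-]#[O+]>>CC(C)(C)n1cc(C#N)c2cc([CH2:6][O-:3])cnc21.[Mn+:7]<-1<-2(<-[C-]#[O+])(<-[C-]#[O+])<-[P:1](C(C)C)(C(C)C)CC[NH:4]2CC[P:2]1(C(C)C)C(C)C`

As drawn, the step is a hydride transfer from manganese to a carbonyl carbon, which gives an ion pair. By the drawing, C6-H7 forms, and Mn7-H7 breaks. Both energies and geometries rest on a neural network potential named OrbMol v2. Arrows in the drawing mark ligands that give both electrons of the bond. At the start Mn7 holds two carbon monoxide ligands and an amine pincer with two diisopropylphosphino arms. Besides these, Mn7 bears H7, and the amine nitrogen N4 bears H4. At the start the two molecules make up one complex. The aldehyde carbon C6, bonded to O3, sits on the six-membered ring of a fused pair of rings, and that ring also holds a ring nitrogen. The five-membered ring carries a cyano group and a nitrogen bearing a tert-butyl group.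

The forecaster was given the drawing, the kind of step, the method and a note on the starting form, but no number. The forecaster judged H7 quite hydridic, with the phosphino arms and the amine donating well and the carbon monoxide opposite H7 weakening Mn7-H7. It reasoned that the ring nitrogen and the cyano group made C6 a good acceptor and helped stabilise the growing alkoxide. It weighed against this the cost of separating charge in the gas phase, and it expected N4-H4 to compensate by holding O3 through a hydrogen bond that strengthened as O3 took up charge. It judged the vacant site on Mn7 costly at first and the isopropyl groups only a modest hindrance to an outer-sphere transfer. It settled on a modest barrier from a hydrogen-bonded minimum and placed the saddle point slightly late, reasoning that charge separation needed considerable progress before the ion pair gained stabilisation.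

Now the calculation. All three points were calculated as singlets. C6-H7 is 1.65 Å at the top, and Mn7-H7 comes to 1.71 Å at the top. O3···H4 comes to 1.84 Å at the top, and N4-H4 is 1.03 Å at the top. At the top O3-C6 reads 1.24 Å, and Mn7-N4 reads 2.13 Å at the top. At the top Mn7-P1 is 2.28 Å, and Mn7-P2 stands at 2.29 Å at the top. For C6-H7 at the transition state the forecast was 1.55 Å, 0.10 Å too short. On Mn7-H7 in the transition structure the forecaster said 1.75 Å, which is 0.04 Å too long. No bond lengths are given for the start and the end, as too few were checked.

OrbMol v2 was fitted to ωB97M-V/def2-TZVPD, and a small network trained at that level on like steps corrected its electronic energies. Electronic energies hold no zero-point energy, while a hydrogen moves in this step. Numbers mean gas-phase electronic energy, measured from the starting form. The barrier is a saddle point 4.5 kcal/mol above the start. The barrier starts from one arrangement and conformer of the partners, and a lower one is not ruled out. The guess of 12.0 kcal/mol for the barrier lay 7.5 kcal/mol too high. The end minus the start comes to 0.5 kcal/mol, and the two count as level. At the end H4 is still on N4 and holds O3, and the two ions lie together as a pair. The drawing leaves it out, but at the end H7 is still held by Mn7 as well. Only this one step of the cycle was calculated.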